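Look at the reactant before anything else: `N[C:6](N)=[CH:4][C:5](=O)[CH3:2]`. You see a methyl group, C2, on the carbonyl carbon C5. Next to C5 sits C4, which bears one hydrogen, and C4 is doubly bonded to C6. On C6 stand two amino groups. Everything that follows happens among these few atoms.

Which bonds change in channel 1? Read `N[C:6](N)=[CH:4][C:5](=O)[CH3:2]>>N[C:6](N)([CH:4]=[C:5]=O)[CH3:2]`. The methyl carbon gives up its place on the carbonyl carbon: C2-C5 breaks and C2-C6 forms. In the product the methyl group and both amino groups sit on C6, and C4 is now singly bonded to C6 and doubly bonded to C5, which keeps its double bond to oxygen. The reacting atoms C2, C5, C4 and C6 make a ring of four atoms at the transition state.

And channel 2? Read `C[C:5](=O)[CH:4]=[C:6](N)[NH2:8]>>C[C:5](=O)[NH2:8].N[C:6]#[CH:4]`. Here one amino nitrogen, N8, changes its partner: C5-N8 forms, C6-N8 breaks and C5-C4 breaks. Two molecules result, `C[C:5]([NH2:8])=O` and `[CH:4]#[C:6]N`. Again you count a ring of four reacting atoms, this time C5, C4, C6 and N8.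

What would you say from the structures alone? A forecaster who saw no number reasoned that a saturated methyl group has no lone pair to guide it from one carbon to the other. It thought that the methyl carbon would keep poor overlap with both carbons at once. It argued that the two amino groups should make C6 a poor place for the methyl group to land. For channel 2 the forecaster reasoned that the lone pair on N8 would supply the electrons for the new bond, and that the carbonyl oxygen could take up negative charge. The forecaster expected that channel 2 would have the lower barrier, and by a clear gap.

Now set the saddle points beside the drawings. In channel 1 the calculation gives 2.23 Å for C2-C6 and 2.15 Å for C2-C5 at the transition state of channel 1. In channel 2 it gives 1.57 Å for C5-N8 and 1.64 Å for C5-C4 and 2.18 Å for C6-N8 at the transition state of channel 2. How far has each set of bonds changed? A word on the measure: by bond order is meant the Wiberg bond order in the IAO basis, at B3LYP-D3(BJ)/def2-SVP on the data set's geometries. For the methyl shift, on average the two forming and breaking bonds stand at 50% of their change in bond order at the transition state of channel 1. For the nitrogen transfer, on average the three forming and breaking bonds stand at 59% of their change in bond order at the transition state of channel 2. On where the saddle points stand between the two sides: the transition state is central in both channels.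

Inside channel 2 you can ask about single bonds. On the new bond to nitrogen and the carbon-carbon bond: C5-N8 is further along than C5-C4 at the transition state of channel 2. The calculation also finds that at the transition state of channel 2, C6-N8 is further along than C5-C4. How evenly do the bonds share the change in each channel? By the calculation, the synchronicity at the transition state of channel 1, 0.70, is smaller than that at the transition state of channel 2, 0.79.

Now the energies, and a convention for them: unless something else is named, an energy here is an electronic energy at B3LYP-D3/TZVP in the gas phase, and a barrier is counted from the reactant as the data set optimised it on its own. The energies are the RGD1 data set's own, at B3LYP-D3/TZVP; the set assigned each saddle point to its reaction with a trained classifier and reports no path followed from any of them at a DFT level; bond orders and charges are ours, at B3LYP-D3(BJ)/def2-SVP on the data set's geometries. What do the two product sides cost? By the calculation, the reaction energy in electronic energy at B3LYP-D3/TZVP in the gas phase (between the molecules of the two sides, each as the data set optimised it on its own) on channel 2, 46.1 kcal/mol, is higher than that on channel 1, 28.9 kcal/mol.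

How high are the two barriers? On which one lies below the other: the blind forecast that channel 2 would have the lower barrier does not hold: the barrier in electronic energy at B3LYP-D3/TZVP in the gas phase (above the reactant as the data set optimised it on its own) on channel 2, 90.1 kcal/mol, is higher than that on channel 1, 75.9 kcal/mol. The calculation finds that the barrier in electronic energy at B3LYP-D3/TZVP in the gas phase (above the reactant as the data set optimised it on its own) of channel 2 lies 14.2 kcal/mol above that of channel 1. On the size of the gap: the blind forecast of 15.0 kcal/mol for the gap by which channel 2 would lie below the other, both barriers taken in electronic energy at B3LYP-D3/TZVP in the gas phase (above the reactant as the data set optimised it on its own), came out 29.2 kcal/mol too large. The verdict of the calculation is that channel 1 is favoured over channel 2, of the channels that the data set holds from this reactant.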